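I start with the drawing: `CC[N+:9](=[CH2:2])[B-:8](F)(F)[CH2:7]/[CH:5]=[CH:6]/C>>CC[N:9]([CH2:2][C@H:6](C)[CH:5]=[CH2:7])[B:8](F)F`. On the left, N9 bears an ethyl group and a double bond to C2, and it has a positive formal charge. C2 is a methylene end with two hydrogens. B8 sits next to N9, bears two fluorines and has a negative formal charge. B8 also bears the chain C7, C5, C6. C7 is a methylene carbon. The double bond lies between C5 and C6, and C6 bears a methyl group.

As drawn, from left to right, this step is a transfer of the allyl group from boron to the imine carbon within the adduct of an allylborane with an imine, over a ring of six, giving an aminoborane.

Now the bookkeeping. C6-C2 forms. C7-B8 breaks. C5-C7 rises to a double bond. C6-C5 drops to a single bond. N9-C2 drops to a single bond. I walk round the reacting atoms: N9, C2, C6, C5, C7, B8, and back to N9. That is a ring of six, and the calculation finds a boat at the saddle point.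

For what comes next, bond orders are Wiberg bond orders in the IAO basis and charges are IAO charges, at B3LYP-D3(BJ)/def2-SVP. My questions are these. How long are C6-C2 and C7-B8 at the saddle point? Has one of them come further than the other? What happens in the chain meanwhile? Where does the saddle point lie between the two ends? How high is the climb, and where does the step end?

I take the lengths. The saddle point has lengths of 2.11 Å for C6-C2 and 1.94 Å for C7-B8 at the transition state. The ends of the path give me the scale: a C6-C2 distance of 1.54 Å at the product end of the path and a C7-B8 distance of 1.63 Å at the reactant end of the path.

Now the bond orders. The optimised saddle point shows C6-C2 with a bond order of 0.43 at the transition state and C7-B8 with a bond order of 0.50. C6-C2 has made 44% of its change in bond order, and C7-B8 has made 42% of its change in bond order. C6-C2 and C7-B8 are about equally far along at the transition state.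

The chain comes next. I read C5-C7 with a bond order of 1.38 at the transition state and C6-C5 with a bond order of 1.42. Around nitrogen I find N9-C2 with a bond order of 1.38 and N9-B8 with a bond order of 0.91.

What do the two joining carbons do in charge? In the calculation I have C2 with a charge of -0.06 e at the reactant end of the path and C2 with a charge of -0.11 e at the transition state. The other carbon shows C6 with a charge of -0.15 e at the reactant end of the path and C6 with a charge of -0.15 e at the transition state.

I place the saddle point on the path. The saddle point is central, and along the path the bonds change in one stage.

Now the climb. For it, unless something else is named, an energy here is an electronic energy at ωB97M-V/def2-TZVP on geometries from B3LYP-D3(BJ)/def2-SVP in the gas phase and a barrier is counted from the reactant at its lowest located minimum. The calculation gives a barrier of 15.7 kcal/mol in electronic energy above the reactant at its lowest located minimum at ωB97M-V/def2-TZVP//B3LYP-D3(BJ)/def2-SVP in the gas phase. I go on to the other end. The step ends with a reaction energy of -25.3 kcal/mol in electronic energy between the reactant and the product, each at its lowest located minimum at ωB97M-V/def2-TZVP//B3LYP-D3(BJ)/def2-SVP in the gas phase.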